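One bond has to be made and one broken in the drawn reaction `C[O:4][C:1][CH2:8]c1ccccc1Cl>>C[O:4]/[CH:1]=[CH:8]/c1ccccc1Cl`: H8-C1 forms and H8-C8 breaks. The step drawn here, read from left to right, is a 1,2-shift of hydrogen in a singlet carbene. The reactant is a carbene: C1 carries two substituents and no hydrogen, a methoxy group through O4 and the methylene carbon C8. Besides its bond to C1, C8 holds H8, a second hydrogen and a phenyl ring. That ring bears a chlorine on the carbon next to the one joined to C8. The product is an enol ether, in which C1 carries the former H8, O4 and C8, while C8 carries one hydrogen and the ring. H8 passes from C8 to the adjacent carbon C1. C8-C1 rises to a double bond, drawn single in the reactant and double in the product. Across this double bond, the product is drawn with the methoxy group and the ring on opposite sides, the trans arrangement. By reaction energy is meant the difference between the reactant and the product, each at its lowest located minimum; one set of geometries, optimised at B3LYP-D3(BJ)/def2-SVP, serves both levels; the comparison is of electronic energies in the gas phase. This step's reaction energy is -54.1 kcal/mol at B3LYP-D3(BJ)/def2-SVP and -48.8 kcal/mol at ωB97M-V/def2-TZVP: a shift of +5.3 kcal/mol. For this class (117 counted steps), the shift has a median of +3.7 kcal/mol, eight of ten from +2.6 kcal/mol to +5.4 kcal/mol; this step, one of those counted, lies inside that span. With a further step of this class in hand, add 3.7 kcal/mol to its reaction energy at B3LYP-D3(BJ)/def2-SVP to estimate the one at ωB97M-V/def2-TZVP; 1.7 kcal/mol is the margin, that span's farthest reach from its median; that margin is on the change of level alone. Applied to this step, the rule turns -54.1 kcal/mol into -50.4 kcal/mol (plus 3.7 kcal/mol), where ωB97M-V/def2-TZVP gives -48.8 kcal/mol, a gap of 1.6 kcal/mol, inside the margin.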